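The bonds that have to be made in `c1cc([C:6](COC/[CH:4]=[CH:2]/[CH:5]=[CH2:9])=[CH2:8])co1>>c1cc([C@@:6]23COC[C@H:4]2[CH:2]=[CH:5][CH2:9][CH2:8]3)co1` are C9-C8 and C4-C6; three carbon-carbon double bonds give way to single bonds, and a new double bond appears between two atoms that were joined by a single bond. As drawn, from left to right, this step is an intramolecular Diels-Alder reaction. The reactant is one open chain that holds both reaction partners. C4, C2, C5 and C9 make up a conjugated diene, with the double bonds C2-C4 and C9-C5 joined through the single bond C5-C2. C6 and C8 make up the second partner, the double bond C8-C6. A tether of three atoms links the two units: C6 carries a methylene group, this group is bonded to an ether oxygen, and the oxygen is bonded to a second methylene group that stands on C4.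

The reacting atoms differ in what they bear. C9 and C8 are both bare methylene ends, each with two hydrogens and no other group. C5 and C2 each bear one hydrogen and sit inside the diene. C4 bears one hydrogen and the tether. C6 bears no hydrogen at all: it carries the tether and a furan ring, joined through a ring carbon that is one atom removed from the ring oxygen. The furan ring is thus attached directly to a reacting atom, and none of its own bonds is on the list of those that change.

Between the two ends of the step, C9-C8 forms and C4-C6 forms. C2-C4 drops to a single bond, C9-C5 drops to a single bond and C8-C6 drops to a single bond, while C5-C2 rises to a double bond. The product is `[CH:5]1=[CH:2][C@@H:4]2COC[C@@:6]2(c2ccoc2)[CH2:8][CH2:9]1`. Its six-membered carbocycle consists of C4, C2, C5, C9, C8 and C6, and its one double bond lies between C2 and C5. The new bond C4-C6 is also shared with a five-membered ring, made up of C4, C6, the two tether methylene carbons and the oxygen. C6 is now a quaternary carbon, bonded to C4, C8, a tether methylene carbon and the furan ring, and C4 keeps its hydrogen at the ring fusion.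

How far a bond has come means the share that it has made of its change in Wiberg bond order between the path's two ends; energies are electronic, at B3LYP-D3(BJ)/def2-SVP, in the gas phase, counted from the minimum at the reactant end of the path. 18.3 kcal/mol up to the saddle point, -27.5 kcal/mol from end to end of the path. At the saddle point C9-C8 measures 2.20 Å (bond order 0.41) and C4-C6 measures 2.30 Å (bond order 0.27). 35%: so far, on the mean, the two forming bonds have come at the saddle point; over 166 steps of the class, computed alike, the median is 35%, and the middle eight tenths run from 33% to 38%: this step lies inside that span. Up to a reaction energy of -36.3 kcal/mol, their median, these steps make up the more downhill half, with saddle points at a median of 34%; the other half at 37%: in this class the bonds have come less far at the saddle points of the more downhill steps; this step is of the less downhill half. From class to class: of the 87 classes computed alike, the third whose median reaction energies are the most downhill (-107.9 kcal/mol to -31.5 kcal/mol) has its classes' saddle points at a median of 27%, the middle third 39%, the third at the uphill end (-9.5 kcal/mol to +39.7 kcal/mol) 51%; this step's class, at -36.3 kcal/mol, is of the first third; for related steps textbooks know this direction, the more downhill the earlier the saddle point, as the Hammond postulate. Eight of ten or more of the steps of this step's class keep within 3 points of its median; allow for as much on a next step of the class; less far the more downhill that next step is.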